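The question is which bonds are made and broken when `CO[C@@H:7]1[CH:4]=[C:3](c2ccncc2)[C:5]1=O>>CO/[CH:7]=[CH:4]/[C:3](c1ccncc1)=[C:5]=O` is read from left to right. The step drawn here, read from left to right, is an electrocyclic ring opening of a cyclobutenone to a vinylketene. C5-C7 breaks, and it is the one bond lost outright. No two atoms that are unconnected in the reactant become bonded. C5-C3 rises to a double bond, C4-C7 rises to a double bond, and C3-C4 drops to a single bond.

The reactant, `CO[C@@H:7]1[CH:4]=[C:3](c2ccncc2)[C:5]1=O`, is neutral as drawn and has a four-membered ring made of carbon alone. Read round that ring, C7 is bonded to C4, C4 to C3 by a double bond, C3 to C5, and C5 back to C7. The bond that breaks therefore lies across the ring from the drawn double bond, and the two bonds that gain double-bond character are the two ring bonds between them. C5 is the ketone carbon: it bears a doubly bonded oxygen and has C3 and C7 as its ring neighbours. C7 is the one saturated ring carbon; it carries a methoxy group and one hydrogen and is a stereocentre as drawn. C4 carries one hydrogen. C3 carries no hydrogen; its substituent is a pyridine ring, joined through the ring carbon opposite the nitrogen. The pyridine nitrogen and the methoxy oxygen take part in none of the listed bond changes.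

The product, `CO/[CH:7]=[CH:4]/[C:3](=[C:5]=O)c1ccncc1`, is an open chain. New in it are the ketene unit, where C5 has double bonds to C3 and to its oxygen and bears nothing else, and the double bond between C4 and C7, drawn with the methoxy group and C3 trans across it. C7 is no longer a stereocentre.

In this class one molecule passes through the saddle point; level, geometries and harmonic frequencies: B3LYP-D3(BJ)/def2-SVP, gas phase; both barriers count from the reactant at its lowest located minimum. The energy that vibrations keep at absolute zero, the zero-point energy, differs between starting point and saddle point: that difference is added. This reaction's barrier: 20.9 kcal/mol in electronic energy, 19.3 kcal/mol with zero-point energy; the correction is -1.6 kcal/mol. 606 reactions of the class are counted: their median correction is -1.7 kcal/mol, and four of five run from -1.9 kcal/mol to -1.5 kcal/mol. For a further reaction of the class: its electronic barrier less 1.7 kcal/mol, margin 0.2 kcal/mol: enough in at least four of five counted reactions. What the median correction gives here, 19.2 kcal/mol, misses the computed 19.3 kcal/mol by 0.1 kcal/mol: inside the margin.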